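Student: What happens on the atoms and in the bonds when this allene meets carbon dioxide?

Tutor: Start with what is drawn before anything changes.

`C[CH:6]=[C:5]=[CH2:3].O=[C:8]=[O:9]>>C[C:6]#[C:5][CH2:3][C:8](=O)[OH:9]`

On the reactant side there are two molecules. One is an allene with a methyl group at one end: C6 carries that methyl group and the hydrogen H6, C5 is the central carbon with a double bond to each side, and C3 is the methylene end. The other is carbon dioxide, with C8 between two oxygens, one of them O9. On the product side C3 is joined to C8, the former H6 sits on O9, and C6 has no hydrogen any more. The bond C3-C8 forms, O9-H6 forms, and C6-H6 breaks. In the drawing C3-C5 drops to a single bond, C5-C6 goes from double to triple, and C8-O9 drops to a single bond, which leaves a carboxylic acid one methylene away from an alkyne. The reacting atoms C3, C5, C6, H6, O9 and C8 form a ring of six atoms at the transition state.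

Before reading any number, note where the path starts: at the reactant end of the path the two partners lie side by side in one complex.

How far has each bond come at each of the three places?

Reactant end of the path, transition state, product end: in that order, the Wiberg orders (IAO basis, at B3LYP-D3(BJ)/def2-SVP) of the bonds that change: C3-C8 0.00, 0.55, 0.93; O9-H6 0.00, 0.31, 0.81; C6-H6 0.91, 0.47, 0.01; C3-C5 1.97, 1.37, 1.07; C5-C6 1.93, 2.23, 2.76; C8-O9 1.93, 1.52, 1.11.

Three of these bonds form or break, and they lie on different sides of the ring. C3-C8 links the methylene end of the allene to the carbon of carbon dioxide. O9-H6 and C6-H6 are the two bonds of the hydrogen that changes its place, one to the oxygen it arrives at, one to the methyl-bearing carbon it leaves. Which of them has travelled furthest at the saddle point? The calculation finds that of the bonds that form or break, C3-C8, which forms, has come furthest at the transition state, 59% of its change in bond order, and O9-H6, which forms, least, 38%. How evenly do the three go? By the computed orders, the synchronicity at the transition state is 0.89: it is counted only over the bonds that form or break (C3-C8, O9-H6 and C6-H6), not over those that only change their order, and 1 would mean that all of them have gone through the same share of their change in bond order.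

Now the atoms themselves. What does each labelled atom bear along the path?

In e, and in the order reactant end of the path, transition state, product end, the named atoms bear these IAO charges, at B3LYP-D3(BJ)/def2-SVP: C3 -0.34, -0.36, -0.32; C5 0.01, 0.09, -0.09; C6 -0.17, -0.14, -0.04; H6 0.16, 0.28, 0.36; O9 -0.34, -0.43, -0.45; C8 0.68, 0.55, 0.53.

Two atoms stand out. C8 is the central carbon of carbon dioxide, flanked by O9 and the oxygen that stays a carbonyl oxygen, and it is the atom that C3 bonds to; among the named atoms C8 has become more negative by 0.13 e on the way to the transition state, more than any other. H6 is the hydrogen on C6, next to the methyl group, on its way to O9; among the named atoms H6 has become more positive by 0.12 e on the way to the transition state, more than any other.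

How high is the climb to this six-membered ring? The computed step has a barrier of 47.0 kcal/mol in electronic energy above the separated molecules at ωB97M-V/def2-TZVP//B3LYP-D3(BJ)/def2-SVP in the gas phase.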